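Look at the two structures with me before any energy comes up. The methyl member is `C/[N:7]=[C:3](\C)[C:9](C)=[CH2:4]` and the amino member is `C[C:9](=[CH2:4])/[C:3](C)=[N:7]/N`. What do they share? A chain of four reacting atoms, N7, C3, C9 and C4, with a methyl group on C3, another methyl group on C9, and two hydrogens on C4. What happens to that chain? C4-N7 forms, and a four-membered ring is the result, `C[C:9]1=[C:3](C)[N:7](C)[CH2:4]1` in one case and `C[C:9]1=[C:3](C)[N:7](N)[CH2:4]1` in the other. In the drawn structures C9-C4 drops to a single bond, C3-C9 rises to a double bond, and C3-N7 drops to a single bond.

Where does the one change sit? Directly on N7, an atom that takes up the new bond. You can hardly put a group closer to the event.

What would you expect from that alone? The forecaster reasoned that a methyl group on the nitrogen would act as a passive spectator. It reasoned that the lone pair of the amino group would push electron density toward the nitrogen end, and that this should ease the approach of the methylene carbon. The forecaster also thought that this lone pair could feed the developing bond in the twisted arrangement on the way to the ring. Against this, it argued that the amino group would stabilise the starting material somewhat. The forecaster judged that this counterweight would matter less, and it expected the amino member to get over its barrier more easily by a clear margin.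

A word on conventions: unless something else is named, an energy here is an electronic energy at ωB97M-V/def2-TZVP on geometries from B3LYP-D3(BJ)/def2-SVP in the gas phase, and a barrier is counted from the minimum at the reactant end of the path. On which of the pair comes out where, the blind forecast that the amino member would have the lower barrier holds: the barrier in electronic energy above the minimum at the reactant end of the path at ωB97M-V/def2-TZVP//B3LYP-D3(BJ)/def2-SVP in the gas phase for the amino member, 41.6 kcal/mol, is lower than that for the methyl member, 45.0 kcal/mol. In the calculation, the barrier in electronic energy above the minimum at the reactant end of the path at ωB97M-V/def2-TZVP//B3LYP-D3(BJ)/def2-SVP in the gas phase of the amino member lies 3.4 kcal/mol below that of the methyl member. As for the size of that gap, the blind forecast of 3.0 kcal/mol for the gap by which the amino member would lie below the other, both barriers taken in electronic energy above the minimum at the reactant end of the path at ωB97M-V/def2-TZVP//B3LYP-D3(BJ)/def2-SVP in the gas phase, came out 0.4 kcal/mol too small, which counts as a hit.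

Now turn to the saddle points, where the reacting atoms form a ring of four atoms. Keep in mind that by bond order is meant the Wiberg bond order in the IAO basis, at B3LYP-D3(BJ)/def2-SVP. How does the new bond look in each? The optimised structures say that the two members are about the same in the C4-N7 distance and the share of its change in bond order that C4-N7 has made, all at the transition state. Along the path, the transition state is central in both members.

And where does the step end? Here the reaction energy in electronic energy between the minima at the two ends of the path at ωB97M-V/def2-TZVP//B3LYP-D3(BJ)/def2-SVP in the gas phase for the amino member, 17.2 kcal/mol, is higher than that for the methyl member, 11.5 kcal/mol.

How do the barriers look at the geometry's own level? The methyl member has a barrier of 43.2 kcal/mol in electronic energy above the minimum at the reactant end of the path at B3LYP-D3(BJ)/def2-SVP in the gas phase for the methyl member. The amino member has a barrier of 39.8 kcal/mol in electronic energy above the minimum at the reactant end of the path at B3LYP-D3(BJ)/def2-SVP in the gas phase for the amino member.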